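`c1n[c:4](C2OCCO2)[n:1][n:5][cH:2]1.CO[C:8]#[CH:3]`

Student: In this step, which bonds change between which atoms, and what can I say about its barrier and about a further step of this kind?

Tutor: Start with what sits on the atoms that react. In the triazine, C4 carries a dioxolane ring, attached through the carbon between that ring's two oxygens. N1 is one ring neighbour of C4, and the nitrogen that carries no label is the other. C2, across the ring from C4, carries one hydrogen and has N5 as a neighbour. In the alkyne, C8 carries a methoxy group through its oxygen, and C3 carries one hydrogen. The step as drawn is `c1n[c:4](C2OCCO2)[n:1][n:5][cH:2]1.CO[C:8]#[CH:3]>>CO[c:8]1[cH:2]cn[c:4](C2OCCO2)[cH:3]1.[N:1]#[N:5]`. The step drawn here, read from left to right, is a Diels-Alder reaction of a triazine or pyridazine with an alkyne in which dinitrogen leaves in the same kinetic step. From the saddle point the path followed at this level leads down to the aromatic ring and dinitrogen; at the bicyclic adduct's geometry, far below the saddle point, it crosses a nearly flat shelf, falling only a little, without stopping at a minimum: on this path cycloaddition and loss of dinitrogen are one step.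

The triazine is a six-membered ring of three nitrogens and three carbons, with N1 and N5 bonded to each other. Two bonds form: C2-C8 joins the ring carbon bearing hydrogen to the methoxy carbon, and C4-C3 joins the carbon bearing the dioxolane ring to the terminal alkyne carbon. Two bonds break: C2-N5 and N1-C4. N1 and N5 leave as dinitrogen, and N5-N1 is the triple bond of that molecule. C8-C3, the triple bond of the alkyne, is a ring bond in the product. The product is a pyridine, a six-membered ring whose one nitrogen is the unlabelled nitrogen of the triazine. The methoxy group on C8 stands opposite that nitrogen, the dioxolane ring on C4 stands next to it, and C3 lies between C4 and C8.

One level serves throughout, B3LYP-D3(BJ)/def2-SVP, and the energies are electronic; no structure was relaxed in a solvent model: each such model acts on the gas-phase geometries as they are; each barrier stands above the separated molecules. This step's barrier stands at 18.3 kcal/mol in a conductor-like polarizable continuum model of acetonitrile and at 18.9 kcal/mol in the SMD (solvation model based on density) continuum model of acetonitrile; that makes a shift of +0.6 kcal/mol. Looking at all 208 counted steps of this class, the shift of the barrier has +0.9 kcal/mol as its median and +0.4 kcal/mol to +1.4 kcal/mol as the span of eight in ten; this step, itself counted, lies within that span. If a further step of this class is in question, the class's rule gives that step's barrier in the SMD model of acetonitrile as the one in the conductor-like model of acetonitrile plus 0.9 kcal/mol, in most cases within 0.5 kcal/mol, the span's greatest distance from the median; the margin tells how well the one model's barrier can stand in for the other's, nothing on either model's accuracy; the margin of this class is larger than half of its median shift (0.5 kcal/mol against 0.9 kcal/mol): in eight of ten counted steps the barrier shifts the same way, by +0.4 kcal/mol at one end and +1.4 kcal/mol at the other. This step's barrier by the rule is 18.3 kcal/mol plus 0.9 kcal/mol, which is 19.2 kcal/mol; computed in the SMD model of acetonitrile, the barrier is 18.9 kcal/mol; the two lie 0.3 kcal/mol apart, inside the margin; without the 0.9 kcal/mol of the rule the gap is 0.6 kcal/mol.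

How often such an estimate holds was counted on some computed cases of the class; for further cases it may hold less often.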